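I start with the drawing. The nitrone is `C/[N+:7]([O-:2])=[CH:1]/C1CC1`. N7 carries a methyl group. C1 carries a cyclopropyl ring. O2 is bonded to N7. The first alkyne is `FC(F)(F)OC[C:3]#[CH:4]`. C4 is its terminal carbon. C3 carries a methylene, and that methylene carries the trifluoromethoxy group. The second alkyne is `CCOC[C:3]#[CH:4]`. It has the same methylene, and here the methylene carries an ethoxy group. That is the one change.

Now the step as drawn: `C/[N+:7]([O-:2])=[CH:1]/C1CC1.FC(F)(F)OC[C:3]#[CH:4]>>C[N:7]1[O:2][C:3](COC(F)(F)F)=[CH:4][C@H:1]1C1CC1`. Two bonds form, C1-C4 and O2-C3. I count a ring of five atoms in the product: C1, N7, O2, C3 and C4. C1-N7 drops to a single bond. C4-C3 drops to a double bond. The ethoxy member is drawn the same way: `C/[N+:7]([O-:2])=[CH:1]/C1CC1.CCOC[C:3]#[CH:4]>>CCOC[C:3]1=[CH:4][C@@H:1](C2CC2)[N:7](C)[O:2]1`.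

Where does the change stand? It stands on no atom that gains a bond. The methylene is bonded to C3, and the varied group is bonded to the methylene.

What would the structures alone lead one to expect? The forecaster reasoned that the nitrone would act as the electron donor and the alkyne as the acceptor. It reasoned that a better acceptor would lower the barrier. The forecaster argued that the trifluoromethoxy group would pull electrons through the methylene, and more strongly than ethoxy. That pull should lower the empty orbital of the alkyne and should leave C3 more open to O2. The forecaster expected the trifluoromethoxy member to have the lower barrier. It judged that the methylene would damp the pull, and it put a figure on the gap.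

Here the level is ωB97M-V/def2-TZVP//B3LYP-D3(BJ)/def2-SVP in the gas phase, energies are told in electronic energy and a barrier is measured from the separated molecules, save where something else is named. On the order of the two barriers, the blind forecast that the trifluoromethoxy member would have the lower barrier holds: the barrier in electronic energy above the separated molecules at ωB97M-V/def2-TZVP//B3LYP-D3(BJ)/def2-SVP in the gas phase for the trifluoromethoxy member, 9.2 kcal/mol, is lower than that for the ethoxy member, 12.5 kcal/mol. From member to member, the barrier in electronic energy above the separated molecules at ωB97M-V/def2-TZVP//B3LYP-D3(BJ)/def2-SVP in the gas phase of the ethoxy member lies 3.3 kcal/mol above that of the trifluoromethoxy member. On the size of that gap, the blind forecast of 1.5 kcal/mol for the gap by which the trifluoromethoxy member would lie below the other, both barriers taken in electronic energy above the separated molecules at ωB97M-V/def2-TZVP//B3LYP-D3(BJ)/def2-SVP in the gas phase, came out 1.8 kcal/mol too small, which counts as a hit.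

Now the transition states, one member beside the other. Bond orders are Wiberg bond orders in the IAO basis, at B3LYP-D3(BJ)/def2-SVP. O2-C3 closes at C3, the carbon bonded to the methylene. C1-C4 closes at the terminal carbon. How far has each bond come, and how evenly? The two members are about the same in the mean share of their change in bond order that the two forming bonds have made, the share of its change in bond order that C1-C4 has made, the share of its change in bond order that O2-C3 has made and the synchronicity, all at the transition state. The transition state is early in both members.

Where does the step end? It ends at the ring in both members, `CN1OC(COC(F)(F)F)=C[C@H]1C1CC1` and `CCOCC1=C[C@@H](C2CC2)N(C)O1`. The reaction energy in electronic energy between the separate, relaxed molecules of the two sides at ωB97M-V/def2-TZVP//B3LYP-D3(BJ)/def2-SVP in the gas phase for the ethoxy member, -49.3 kcal/mol, is higher than that for the trifluoromethoxy member, -51.7 kcal/mol.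

I have one more pair of barriers to read. The barrier in electronic energy above the separated molecules at B3LYP-D3(BJ)/def2-SVP in the gas phase for the trifluoromethoxy member, 4.7 kcal/mol, is lower than that for the ethoxy member, 7.7 kcal/mol.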